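What could the forecaster see, and what was hidden? It had the two drawn structures, `NO[C:2]([CH:8]=O)=[CH2:1]` and `NO[CH:2]1[C:8](=O)[CH2:1]1`, the list of bonds that change, and the method to be used. No energy, no length and no bond order was in its view.

What can anyone read off the drawing? H8 starts on the aldehyde carbon C8 and ends on C2, the carbon that bears the aminooxy group. The bond C8-H8 breaks and the bond C2-H8 forms. In the same step the bond C8-C1 forms, and a ring of three carbons closes with the carbonyl group on it. The bond C2-C1 drops to a single bond.

How did the forecaster get from there to its guesses? The forecaster reasoned that a hydrogen moving between neighbouring carbons should pass through a tight bridged arrangement with poor overlap. It reasoned that the small ring would be costly to make and that the conjugation of the carbonyl group with the alkene would be given up. Both parts of the step were expected to be unfavourable, and the forecaster concluded that the barrier should be very large. The forecaster judged that the product should lie considerably above the reactant. From this it inferred a late transition state that would look like the product. The hydrogen was expected to sit closer to its destination C2 than to its origin C8, with the new bond fairly short and the old one substantially stretched.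

What has to be known before any energy can be quoted? The convention comes in here: the level is ωB97M-V/def2-TZVP//B3LYP-D3(BJ)/def2-SVP in the gas phase and the energies are given in electronic energy, unless something else is named; a barrier is counted from the minimum at the reactant end of the path. How high is the climb, then? The optimised path has a barrier of 85.8 kcal/mol in electronic energy above the minimum at the reactant end of the path at ωB97M-V/def2-TZVP//B3LYP-D3(BJ)/def2-SVP in the gas phase. The blind forecast of 66.0 kcal/mol for the barrier in electronic energy above the minimum at the reactant end of the path at ωB97M-V/def2-TZVP//B3LYP-D3(BJ)/def2-SVP in the gas phase was 19.8 kcal/mol too low.

Where does the hydrogen stand at the saddle point? On the side of its destination, the calculation finds C2-H8 at 1.61 Å at the transition state. On that distance, the forecast of 1.30 Å for C2-H8 was 0.31 Å too short. What of the bond it leaves? The same structure has C8-H8 at 1.22 Å, to be set against C8-H8 at 1.12 Å at the reactant end of the path. The blind forecast of 1.40 Å for C8-H8 at the transition state was 0.18 Å too long.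

Lengths alone do not say how far each bond has come, and that needs a definition: the charges are IAO charges and the bond orders are of Wiberg's kind, in the IAO basis, at B3LYP-D3(BJ)/def2-SVP. For the ring closure, C8-C1 has made 83% of its change in bond order at the transition state. For the two bonds to hydrogen, C2-H8 has made 25% of its change in bond order, and C8-H8 has made 35% of its change in bond order. Over all of them, the three forming and breaking bonds have made 48% of their change in bond order on average. As to where the saddle point lies on the path, the blind forecast that the transition state would be late does not hold: the saddle point is central.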